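How high is the barrier for this ring to give up carbon dioxide on the way to the Z-alkene, and how high on the way to the E-alkene?

Let us begin with the drawing, `C[C@H:5]1[CH:2]=[C:6](c2ccccc2F)[CH2:7][C:8](=O)[O:3]1`. The ring has six atoms. Walk round it from C5, which carries a methyl group and a hydrogen and is bonded to the ring oxygen O3. Next to C5 stands C2, a carbon with one hydrogen, joined by a double bond to C6. C6 carries the aryl ring with its fluorine. C7 is a methylene group between C6 and C8, and C8 is the carbonyl carbon, bonded back to O3.

Now the reaction as drawn for the Z-alkene: `C[C@H:5]1[CH:2]=[C:6](c2ccccc2F)[CH2:7][C:8](=O)[O:3]1>>C/[CH:5]=[CH:2]\[C:6](c1ccccc1F)=[CH2:7].O=[C:8]=[O:3]`. C7-C8 breaks and C5-O3 breaks. C7-C6 rises to a double bond, C2-C5 rises to a double bond, and C6-C2 drops to a single bond. O3-C8 gains double-bond character as carbon dioxide leaves. The second path breaks and makes the very same bonds. Its reactant is drawn as `C[C@@H:5]1[CH:2]=[C:6](c2ccccc2F)[CH2:7][C:8](=O)[O:3]1`, and it ends in the E-alkene `C=C(/C=C/C)c1ccccc1F`. The two reactant drawings are mirror images, and either enantiomer can take either path.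

The forecaster reasoned that the methyl group on C5 would keep to the outside of the forming diene on the E-alkene path. It reasoned that the Z-alkene path would force the methyl group inside, toward the hydrogens on C7 and the aryl group on C6, though it was mistaken about the aryl group, which lies on the outside of the forming diene. The forecaster thought that this inside position would add an extra cost at the transition state. It also reasoned that a less stable product would further raise the Z-alkene barrier. The forecaster expected that the E-alkene path would have the lower barrier, and that the gap would be about one inside-versus-outside penalty.

Barriers are counted from the reactant at its lowest located minimum; unless something else is named they are given in electronic energy, in the gas phase, at ωB97M-V/def2-TZVP//B3LYP-D3(BJ)/def2-SVP. Take the order of the two paths: the blind forecast that the E-alkene path would have the lower barrier holds: the barrier in electronic energy above the reactant at its lowest located minimum at ωB97M-V/def2-TZVP//B3LYP-D3(BJ)/def2-SVP in the gas phase on the E-alkene path, 38.5 kcal/mol, is lower than that on the Z-alkene path, 47.2 kcal/mol. As for the size of the separation, the blind forecast of 3.5 kcal/mol for the gap by which the E-alkene path would lie below the other, both barriers taken in electronic energy above the reactant at its lowest located minimum at ωB97M-V/def2-TZVP//B3LYP-D3(BJ)/def2-SVP in the gas phase, came out 5.2 kcal/mol too small.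

Next come the transition states, where we ask how far each breaking bond has gone. The bond orders are of Wiberg's kind, in the IAO basis, at B3LYP-D3(BJ)/def2-SVP. One saddle point shows 1.71 Å for C7-C8 and 2.30 Å for C5-O3 at the Z-alkene transition state. At the Z-alkene transition state, C5-O3 is further along than C7-C8. The other saddle point shows 1.69 Å for C7-C8 and 2.26 Å for C5-O3 at the E-alkene transition state. C5-O3 is further along than C7-C8 at the E-alkene transition state.

With both geometries in hand, we can set the paths against each other. The E-alkene path is favoured over the Z-alkene path, of the paths computed. In numbers, the barrier in electronic energy above the reactant at its lowest located minimum at ωB97M-V/def2-TZVP//B3LYP-D3(BJ)/def2-SVP in the gas phase of the E-alkene path lies 8.7 kcal/mol below that of the Z-alkene path.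

What sets the two transition states apart? The two paths are about the same in the C7-C8 distance, the mean share of their change in bond order that the two breaking bonds have made and the synchronicity, all at the transition state. The distance that stands apart is the other breaking bond: C5-O3 at the E-alkene transition state, 2.26 Å, is shorter than that bond at the Z-alkene transition state, 2.30 Å. Where each saddle point sits along its path is the next question: the transition state is central in both paths. The end points of the paths differ as well: the reaction energy in electronic energy between the separate, relaxed molecules of the two sides at ωB97M-V/def2-TZVP//B3LYP-D3(BJ)/def2-SVP in the gas phase on the E-alkene path, 3.9 kcal/mol, is lower than that on the Z-alkene path, 6.7 kcal/mol. The same two transition states also have a second pair of barriers: the barrier in electronic energy above the reactant at its lowest located minimum at B3LYP-D3(BJ)/def2-SVP in the gas phase on the Z-alkene path, 40.4 kcal/mol, is higher than that on the E-alkene path, 32.3 kcal/mol.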